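`Fc1cccc(C[C:1]#[CH:4])c1.C[S:3][OH:5]`

Trust nothing here but the drawing. C4 is the terminal carbon of the alkyne and carries a hydrogen. C1, its neighbour across the triple bond, carries a methylene group, and that methylene group joins a benzene ring with a fluorine in the meta position. The other partner is small: S3 carries a methyl group and O5, and O5 carries H5. The reaction as drawn is `Fc1cccc(C[C:1]#[CH:4])c1.C[S:3][OH:5]>>C[S@:3](/[CH:4]=[CH:1]/Cc1cccc(F)c1)=[O:5]`. As drawn, from left to right, this step is a syn addition of a sulfenic acid to an alkyne over five centres, giving the vinyl sulfoxide.

Now read the two sides against each other. On the right the former H5 stands on C1 and S3 stands on C4, and O5 is drawn doubly bonded to S3. Two bonds form, C1-H5 and C4-S3, and O5-H5 breaks. C1-C4 is triple on the left and double on the right. The drawing gives the start and the finish and leaves everything between them open.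

Numbers come next, and they need conventions: read every energy as electronic energy at B3LYP-D3(BJ)/def2-SVP in the gas phase unless the sentence names something else, and every barrier as measured from the complex of the two partners. Likewise, bond orders are Wiberg bond orders in the IAO basis.

How far does H5 stand from C1 at a point on the climb, and S3 from C4? Once 26% of the stretch of the path in which the bonds change lies behind, the electronic energy at B3LYP-D3(BJ)/def2-SVP in the gas phase has come to 15.8 kcal/mol above the complex of the two partners; C1-H5 measures 1.75 Å (bond order 0.13), C4-S3 measures 2.52 Å (0.20), O5-H5 measures 1.01 Å (0.73).

Where, then, is the transition state? The transition state comes at 44% of the stretch of the path in which the bonds change. How high is that saddle point? The climb comes out as a 19.8 kcal/mol barrier in electronic energy above the complex of the two partners at B3LYP-D3(BJ)/def2-SVP in the gas phase. Beside it stands a 22.7 kcal/mol barrier in electronic energy above the complex of the two partners at ωB97M-V/def2-TZVP//B3LYP-D3(BJ)/def2-SVP in the gas phase. And how is a claim of early or late to be judged for C1-H5, C4-S3 and O5-H5? Early or late is judged here by the bond orders: on average the three forming and breaking bonds have come 40% of their way at the transition state (early under 40%, late over 60%), which makes it central; the place on the way, in per cent of the stretch, is a second measure.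

H5 is the atom to distrust next: it must leave O5 and join C1. Does O5-H5 go one way first and C1-H5 the other, or do both move as a pair? Along the path O5-H5 and C1-H5 change together. And at the transition state, does either of these two bonds to H5 stand ahead? O5-H5 and C1-H5 are about equally far along at the transition state. What of C4-S3, the one changing bond here that H5 has no part in? C4-S3 reaches half of its change at 46% of the stretch of the path in which the bonds change. Along the path the bonds change in one stage.

One more check on the far side of the saddle: what has become of O5-H5, and how long are C1-H5 and C4-S3 by now? Once 74% of the stretch of the path in which the bonds change lies behind, the electronic energy at B3LYP-D3(BJ)/def2-SVP in the gas phase has come to 2.1 kcal/mol above the complex of the two partners; C1-H5 measures 1.11 Å (bond order 0.81), C4-S3 measures 2.08 Å (0.73), O5-H5 measures 1.71 Å (0.10). The path goes on beyond the point at 74% of that stretch: the energy there is still 17.4 kcal/mol above the minimum at the product end of the path. The calculation finds a -15.3 kcal/mol reaction energy in electronic energy between the minima at the two ends of the path at B3LYP-D3(BJ)/def2-SVP in the gas phase. The def2-SVP basis is too small for the bonds of oxidised sulfur. This step's reaction energy is better taken from ωB97M-V/def2-TZVP, which on the same geometries gives -24.1 kcal/mol.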